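Student: For `C[CH:2]=[CH2:3].N[CH2:8][NH:6]O>>C[CH2:2][CH3:3].N/[CH:8]=[N:6]/O`, what has to happen to the bonds, and what barrier does the calculation give for this step among its kind?

Tutor: C2-H8 and C3-H6 have to be made; H8-C8 and H6-N6 have to be broken. A class here gathers steps in which the same bonds change; in this step two carbon-hydrogen bonds form, a carbon-hydrogen bond breaks, a hydrogen-nitrogen bond breaks, a carbon-nitrogen single bond becomes a double bond and a carbon-carbon double bond becomes a single bond; its fellow members are steps that start from two molecules, from a public data set, recomputed here. Of a structure only the changing bonds, and which of them have an atom in common, decide on membership; 10 non-hydrogen atoms is the largest member's size.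

Now the molecules. On one side stands propene, `[CH2:3]=[CH:2]C`: C2 bears a methyl group and one hydrogen of its own, and C3 is the methylene end of the double bond. On the other side stands `N[CH2:8][NH:6]O`, an open chain with an amino group on C8 and a hydroxyl group on N6. C8 carries H8 and a second hydrogen, N6 carries H6, and the two centres are joined by a single bond. Both hydrogens that travel belong to this second molecule, and both end up on propene: H8 passes from C8 to C2, and H6 passes from N6 to C3. C2-C3 drops to a single bond, and C8-N6 rises to a double bond. At the saddle point the reacting atoms form a ring of six atoms, running C2, H8, C8, N6, H6, C3. The products are propane, `C[CH2:2][CH3:3]`, where C2 now bears the former H8 and C3 bears the former H6, and `N/[CH:8]=[N:6]/O`, where C8 carries the amino group and one hydrogen and N6 carries the hydroxyl group across the new double bond.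

Both barriers are electronic energies in the gas phase, counted from the separated molecules, on geometries from B3LYP-D3(BJ)/def2-SVP. The barrier of this step: 43.2 kcal/mol at M06-2X/def2-TZVP; 43.6 kcal/mol at ωB97M-V/def2-TZVP; the move, +0.4 kcal/mol. Its class, 62 steps computed alike, has a median of +0.6 kcal/mol for that change, with eight of ten from -0.1 kcal/mol to +1.1 kcal/mol: this step lies inside that span. The class's median move, +0.6 kcal/mol, is smaller than the allowance: on a next step of this class computed alike it is the allowance that counts: 0.7 kcal/mol around the barrier at M06-2X/def2-TZVP with the median added, as in eight of ten or more of these steps. With nothing added this step's barriers at M06-2X/def2-TZVP and at ωB97M-V/def2-TZVP lie 0.4 kcal/mol apart; once the median is added the distance is 0.2 kcal/mol (the sum: 43.8 kcal/mol): within the allowance. This step is itself among the 62 steps counted.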